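Which groups stand on the reacting atoms of `CC[CH:3]=[C:2]=O.C[C:6](C)=[C:8]=O>>CC[C@H:3]1[C:2](=O)[C:6](C)(C)[C:8]1=O`?

As drawn, from left to right, this step is a [2+2] cycloaddition of two ketenes to a cyclobutane-1,3-dione.

The molecule `CC[CH:3]=[C:2]=O` is ethylketene. Its C3 bears an ethyl group and one hydrogen and is double-bonded to C2, the carbonyl carbon of this ketene. The other molecule, `C[C:6](C)=[C:8]=O`, is dimethylketene. Its C6 bears two methyl groups and no hydrogen and is double-bonded to C8, the carbonyl carbon of this partner.

Which atoms of the two molecules become neighbours? C3-C8 forms, joining the ethyl-bearing carbon of one ketene to the carbonyl carbon of the other. C2-C6 forms, joining the carbonyl carbon of the ethyl-bearing ketene to the dimethyl-bearing carbon of its partner.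

What becomes of the carbon-carbon double bonds of the ketenes? C3-C2 drops to a single bond, and C6-C8 drops to a single bond.

What stands on the product side? The product `CC[CH:3]1[C:2](=O)[C:6](C)(C)[C:8]1=O` has a four-membered ring of carbon atoms. C2 and C8 are its two ketone carbons, and each of them is bonded to both C3 and C6.

Reaction energies are differences between the separate, relaxed molecules of the two sides; the comparison is of electronic energies in the gas phase; only the level of the energy changes: the geometries are those of B3LYP-D3(BJ)/def2-SVP. From B3LYP/def2-SVP to B3LYP-D3(BJ)/def2-SVP this step's reaction energy goes from -24.5 kcal/mol to -32.1 kcal/mol: the reaction energy shifts by -7.6 kcal/mol. Among the 52 steps counted for this class, the median shift is -7.3 kcal/mol and eight of ten fall between -7.9 kcal/mol and -5.2 kcal/mol; this step is among those counted and lies inside that span. For a further step in this class, the estimate of the reaction energy at B3LYP-D3(BJ)/def2-SVP is the value at B3LYP/def2-SVP less 7.3 kcal/mol, give or take 2.1 kcal/mol, that span's farthest reach from its median; it is the shift's spread that the margin measures: how near either level comes to the true value is another matter. Worked on this step, -24.5 kcal/mol less 7.3 kcal/mol makes -31.8 kcal/mol; at B3LYP-D3(BJ)/def2-SVP the calculation gives -32.1 kcal/mol, 0.3 kcal/mol away, inside the margin.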